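The question is which bonds change between which atoms when this nitrile sulfide meets chloroethyne, and what stands on the reacting atoms as drawn. In `COC(=O)c1cccc([C:8]#[N+:1][S-:7])c1` the carbon C8 carries a benzene ring, and that ring bears a methyl ester group in the meta position relative to C8. C8 is joined by a triple bond to N1, which carries the formal positive charge, and N1 is bonded to S7, which carries the formal negative charge. In `Cl[C:2]#[CH:5]` the triple bond joins C2, which bears the chlorine atom, to C5, which bears a hydrogen atom. The product as drawn is `COC(=O)c1cccc(-[c:8]2[n:1][s:7][c:2](Cl)[cH:5]2)c1`. The step drawn here, read from left to right, is a 1,3-dipolar cycloaddition of a nitrile sulfide to an alkyne. The reacting chain of the nitrile sulfide has three atoms, C8, N1 and S7, and its two ends take up the two carbons of the alkyne. Two bonds form: C8-C5 joins the carbon with the benzene ring to the carbon with the hydrogen, and S7-C2 joins the sulfur to the carbon with the chlorine. The product holds a five-membered ring of one nitrogen, one sulfur and three carbons. Its atoms run C8, N1, S7, C2, C5 and back to C8. C8-N1, drawn as a triple bond in the nitrile sulfide, is a ring bond in the product, where N1 and S7 carry no formal charge. C5-C2, drawn as a triple bond in chloroethyne, is a ring bond there as well. The chlorine on C2 has S7 as its ring neighbour's partner, and the hydrogen on C5 stands beside C8. The barriers told here are electronic energies, all at B3LYP-D3(BJ)/def2-SVP; barriers are heights above the separated molecules; every structure stays as optimised in the gas phase; a solvent model changes the energy alone. For this step the calculation gives a barrier of 8.3 kcal/mol in the gas phase and of 9.4 kcal/mol in a conductor-like polarizable continuum model of toluene, a shift of +1.1 kcal/mol with the change of medium. In the class as counted, 413 steps, the shifts centre on a median of +1.3 kcal/mol, with eight of ten inside +1.0 kcal/mol to +2.0 kcal/mol; this step belongs to those counted and lies within that span. As for a further step of this class, the barrier in the gas phase plus 1.3 kcal/mol serves as the estimate of the one in the conductor-like model of toluene; the margin that goes with the estimate is 0.7 kcal/mol, the farthest that the span runs from its median; the margin takes up the spread of the shift: how near a continuum model comes to a real solvent is another matter; at 0.7 kcal/mol the margin is over half of the median's 1.3 kcal/mol: the rule says which way the barrier shifts rather than how far. On the present step 8.3 kcal/mol plus 1.3 kcal/mol comes out at 9.6 kcal/mol; the barrier computed in the conductor-like model of toluene is 9.4 kcal/mol, and that leaves 0.2 kcal/mol, inside the margin; without the 1.3 kcal/mol of the rule the gap is 1.1 kcal/mol.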